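At first sight of the structures the forecaster thought of two bonds of very different nature. The step as drawn is `O=[S@:4]1[CH2:5][CH:7]=[CH:9][C@H:6](C(F)(F)F)[O:8]1>>O=[S:4]=[O:8].FC(F)(F)/[CH:6]=[CH:9]\[CH:7]=[CH2:5]`. The step drawn here, read from left to right, is a retro-hetero-Diels-Alder loss of sulfur dioxide from a sultine to a diene. The ring of the reactant holds six atoms: S4, C5, C7, C9, C6 and O8. S4 bears a further oxygen outside the ring, C5 is a methylene end joined to S4, and C6 carries the trifluoromethyl group and is joined to O8. C7-C9 is the double bond of the ring. On the right stand sulfur dioxide, `O=[S:4]=[O:8]`, and the diene, `[CH2:5]=[CH:7]/[CH:9]=[CH:6]\C(F)(F)F`. C5-S4 and C6-O8 break, C7-C9 drops to a single bond, and C5-C7, C9-C6 and O8-S4 each rise to a double bond. S4 leaves with both its oxygens, and C5, C7, C9 and C6 remain as one chain with the trifluoromethyl group at its C6 end.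

The forecaster reasoned that C5-S4 was long and weak to begin with. It reasoned that a soft and polarizable sulfur would tolerate a stretched partial bond. The forecaster expected C5-S4 to be very far along at the transition state. The forecaster judged C6-O8 to be shorter and stronger. It expected cleavage of that bond to build a partial positive charge on C6. The trifluoromethyl group on C6 was thought to resist that charge and to hold C6-O8 back. It reasoned that this resistance would make the step somewhat more costly. From these strands the forecaster concluded that the carbon-sulfur distance would be strongly stretched and that the carbon-oxygen distance would be only moderately elongated. It inferred a figure for the barrier from the same considerations. The forecaster pictured one bond nearly gone at the saddle point while the other would be only partly broken. It thought the diene would be only partly delocalized at that point. The forecaster concluded that the transition state would take a central position along the path.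

The computed structures come now, beginning with the intact ring. The optimised ring carries C5-S4 at 1.85 Å at the reactant end of the path and C6-O8 at 1.42 Å. The structure at the saddle point has C5-S4 at 2.36 Å at the transition state. The forecast of 2.45 Å for C5-S4 was 0.09 Å too long, which counts as a hit. The same structure holds the other breaking bond, C6-O8 at 1.97 Å. The forecast of 2.05 Å for C6-O8 was 0.08 Å too long, which counts as a hit.

Lengths describe the geometry, and the bonding needs its own measure. For the bonding, by bond order is meant the Wiberg bond order in the IAO basis, by charge the IAO charge, at B3LYP-D3(BJ)/def2-SVP. The bond order of C5-S4 at the transition state, 0.35, and that of C6-O8, 0.38, are about the same. In the four-carbon chain the calculation places C5-C7 with a bond order of 1.42 at the transition state, C9-C6 with a bond order of 1.41 and C7-C9 with a bond order of 1.43. The sulfur-oxygen link of the ring shows O8-S4 with a bond order of 1.12. Measured against the two ends of the path, C5-S4 stands at 60% of its change in bond order, and C6-O8 stands at 60% of its change in bond order. C6-O8 and C5-S4 are about equally far along at the transition state. The forecaster's picture of C5-S4 running well ahead of C6-O8 therefore does not hold. On the place of the saddle point along the path, the blind forecast that the transition state would be central does not hold: the saddle point is late. The path has a single stage.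

Turning to the energies, energies are given in electronic energy at ωB97M-V/def2-TZVP//B3LYP-D3(BJ)/def2-SVP in the gas phase, unless something else is named, and a barrier is counted from the minimum at the reactant end of the path. The overall step from the ring to sulfur dioxide and the diene comes with a reaction energy in electronic energy between the minima at the two ends of the path at ωB97M-V/def2-TZVP//B3LYP-D3(BJ)/def2-SVP in the gas phase that comes to 9.2 kcal/mol. The climb from the ring to the saddle point is a barrier in electronic energy above the minimum at the reactant end of the path at ωB97M-V/def2-TZVP//B3LYP-D3(BJ)/def2-SVP in the gas phase that comes to 33.7 kcal/mol. The blind forecast of 30.0 kcal/mol for the barrier in electronic energy above the minimum at the reactant end of the path at ωB97M-V/def2-TZVP//B3LYP-D3(BJ)/def2-SVP in the gas phase was 3.7 kcal/mol too low.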